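Take this step, and start by reading the groups on its reacting atoms from the drawing: `C[SiH:7](C)[C:2](c1ccc(Cl)cc1)=[O:9]>>C[SiH:7](C)[O:9][C:2]c1ccc(Cl)cc1`.

As drawn, from left to right, this step is a 1,2-shift of silicon from carbon to oxygen in an acylsilane.

What sits on C2 on the left side? You find three partners: Si7, O9 through a double bond, and a benzene ring that carries a chlorine atom para to C2. And what sits on Si7? Two methyl groups and one hydrogen, and C2 is its fourth partner. O9 has C2 as its sole partner, so you are looking at a carbonyl group flanked by a dimethylsilyl group and a para-chlorophenyl group.

Now read the right side. What kind of molecule is this? It is a carbene: C2 has two bonds as drawn, one to the ring and one to O9, and it bears no hydrogen. O9 now bridges C2 and Si7, and you can call the group on C2 a dimethylsiloxy group. Neither side carries a formal charge, and the two molecules are isomers.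

Which bond is new, and which is gone? Si7-O9 forms and Si7-C2 breaks. C2-O9 drops to a single bond.

A reaction energy is the difference between the reactant and the product, each at its lowest located minimum; all energies are electronic energies in the gas phase; only the level of the energy changes: the geometries are those of B3LYP-D3(BJ)/def2-SVP.

The reaction energy of this step is 30.3 kcal/mol at B3LYP-D3(BJ)/def2-SVP, 26.6 kcal/mol at B3LYP-D3(BJ)/def2-TZVP: a shift of -3.7 kcal/mol.

In this class, with 105 steps counted, the shift has a median of -3.7 kcal/mol, eight of ten from -4.2 kcal/mol to -3.3 kcal/mol; among those counted, this step lies inside that span.

For a further step of this class, the class's rule gives its reaction energy at B3LYP-D3(BJ)/def2-TZVP as the one at B3LYP-D3(BJ)/def2-SVP less 3.7 kcal/mol, allowing 0.5 kcal/mol, that span's farthest reach from its median; the margin tells how well the one level can stand in for the other in this class, not how accurate either is.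

On this step 30.3 kcal/mol less 3.7 kcal/mol gives 26.6 kcal/mol, which is the value computed at B3LYP-D3(BJ)/def2-TZVP to the tenth.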